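`C1C[C@@H:7]([N:1]=[N+:4]=[N-:9])[C:2](C2CC2)=[CH:5]C1`

We look at the drawing and start at C7, a ring carbon that carries the azide group through N1. Its neighbour C2 bears the cyclopropyl group and is doubly bonded to C5, which carries one hydrogen. The terminal nitrogen of the azide is N9, with the formal negative charge, and N4 in the middle has the formal positive charge. The molecule holds a six-membered ring of carbon atoms.

Written out, the step is `C1C[C@@H:7]([N:1]=[N+:4]=[N-:9])[C:2](C2CC2)=[CH:5]C1>>C1C[CH:7]=[C:2](C2CC2)[C@@H:5]([N:9]=[N+:4]=[N-:1])C1`.

The step drawn here, read from left to right, is a [3,3]-sigmatropic shift of an allylic azide (Winstein rearrangement). The two sides of this step are mirror images of one molecule, which a drawing without stereo marks does not show: the step is degenerate.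

Reading the two sides, we see that N9-C5 forms and N1-C7 breaks. C7-C2 rises to a double bond, and C2-C5 drops to a single bond.

Now the questions for the board. How high is the saddle point between the two sides? Which number do we call the barrier, once we pick a kind of energy? And from where do we count it?

To fix our terms: unless something else is named, an energy here is an electronic energy at ωB97M-V/def2-TZVP on geometries from B3LYP-D3(BJ)/def2-SVP in the gas phase, and a barrier is counted from the reactant at its lowest located minimum. On that footing the climb comes out as a 26.5 kcal/mol barrier in electronic energy above the reactant at its lowest located minimum at ωB97M-V/def2-TZVP//B3LYP-D3(BJ)/def2-SVP in the gas phase.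

Let us walk through the kinds of energy, one at a time. Zero-point energy is the vibrational energy that a molecule keeps even in its lowest quantum state. With that term included, we write a 25.3 kcal/mol barrier in electronic energy with zero-point energy above the reactant at its lowest located minimum at ωB97M-V/def2-TZVP//B3LYP-D3(BJ)/def2-SVP in the gas phase. Moving on to enthalpy, we have a 24.9 kcal/mol barrier in enthalpy above the reactant at its lowest located minimum at ωB97M-V/def2-TZVP//B3LYP-D3(BJ)/def2-SVP in the gas phase. For free energy, the calculation has a 26.1 kcal/mol barrier in free energy (harmonic, 1 atm) above the reactant at its lowest located minimum at ωB97M-V/def2-TZVP//B3LYP-D3(BJ)/def2-SVP in the gas phase. The low modes come next, and here we write a 25.7 kcal/mol barrier in free energy (low modes after Grimme, 1 atm) above the reactant at its lowest located minimum at ωB97M-V/def2-TZVP//B3LYP-D3(BJ)/def2-SVP in the gas phase. Then we turn to the standard state, with a 26.1 kcal/mol barrier in free energy (harmonic, 1 M) above the reactant at its lowest located minimum at ωB97M-V/def2-TZVP//B3LYP-D3(BJ)/def2-SVP in the gas phase and a 25.7 kcal/mol barrier in free energy (low modes after Grimme, 1 M) above the reactant at its lowest located minimum at ωB97M-V/def2-TZVP//B3LYP-D3(BJ)/def2-SVP in the gas phase.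

What about the starting point of the count? The path offers a starting point of its own, and there we read a 26.5 kcal/mol barrier in electronic energy above the minimum at the reactant end of the path at ωB97M-V/def2-TZVP//B3LYP-D3(BJ)/def2-SVP in the gas phase.

Where does the step lead? We find a reaction energy in electronic energy between the minima at the two ends of the path at B3LYP-D3(BJ)/def2-SVP in the gas phase that comes to 0.0 kcal/mol. We also find a reaction energy in electronic energy between the minima at the two ends of the path at ωB97M-V/def2-TZVP//B3LYP-D3(BJ)/def2-SVP in the gas phase that comes to -0.1 kcal/mol.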